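`COc1ccc([C:6]#[N+:7][O-:8])cc1.CS[CH:3]=[CH2:2]`

Which bonds have to be made and broken among C6, N7, O8, C2 and C3? Read them off the reaction as it is drawn: `COc1ccc([C:6]#[N+:7][O-:8])cc1.CS[CH:3]=[CH2:2]>>COc1ccc([C:6]2=[N:7][O:8][C@@H:3](SC)[CH2:2]2)cc1`. The step drawn here, read from left to right, is a 1,3-dipolar cycloaddition of a nitrile oxide to an alkene.

Who are the partners? One of them is `COc1ccc([C:6]#[N+:7][O-:8])cc1`. Its reacting part is a chain of three atoms, C6, N7 and O8, with a triple bond between C6 and N7, a formal plus charge on N7 and a formal minus charge on O8. What sits on that chain? C6 carries a benzene ring, and that ring has a methoxy group para to C6. N7 and O8 carry no further group.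

The other partner is `[CH2:2]=[CH:3]SC`, methyl vinyl sulfide. Its double bond runs between C2 and C3. C2 is a methylene end with two hydrogens. C3 has one hydrogen and a sulfur atom, and that sulfur carries a methyl group.

Now the bonds, one at a time. Two bonds form. C6-C2 joins the carbon of the nitrile oxide to the methylene end, and O8-C3 joins the oxygen to the carbon that bears the sulfur. What happens to the multiple bonds? C6-N7 drops to a double bond, and C2-C3 drops to a single bond. Nothing breaks outright, as drawn: every atom stays attached to the neighbours it started with.

What do you have at the end? The product is `COc1ccc([C:6]2=[N:7][O:8][C@@H:3](SC)[CH2:2]2)cc1`. C6, N7, O8, C3 and C2 are closed into a ring, and the formal charges on N7 and O8 are gone. C6 keeps its benzene ring with the methoxy group and now holds the double bond to N7. C2 is a ring methylene between C6 and C3. C3 bears the sulfur with its methyl group, O8 and one hydrogen, and it is drawn as a stereocentre.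

Look at the ends of each new bond. C6-C2 links a carbon bearing the benzene ring to a carbon bearing two hydrogens. O8-C3 links an oxygen attached to N7 to a carbon bearing the sulfur. At the saddle point the reacting atoms C6, N7, O8, C3 and C2 form a ring of five atoms.

How far a bond has come means the share that it has made of its change in Wiberg bond order between the path's two ends; energies are electronic, at B3LYP-D3(BJ)/def2-SVP, in the gas phase, counted from the complex of the two partners. 15.3 kcal/mol up to the saddle point, -35.5 kcal/mol from end to end of the path. At the saddle point C6-C2 measures 2.18 Å (bond order 0.31) and O8-C3 measures 2.50 Å (bond order 0.17). At the saddle point the two forming bonds have come 25% of their way on the mean; its class, 1,461 steps computed alike, has a median of 26%, with eight of ten from 21% to 31%: this step lies inside that span. These steps split at their median reaction energy, -34.6 kcal/mol: the more downhill half has its saddle points at a median of 24%, the other half at 29%: in this class the bonds have come less far at the saddle points of the more downhill steps; this step is of the more downhill half. Three classes computed alike, in the order of their median reaction energies, each with that median and with the median of how far the bonds have come at its saddle points: this step's own class, 1,461 steps: -34.6 kcal/mol, 26%; 120 steps of the kind a propargyl Claisen-type [3,3]-sigmatropic rearrangement to an allene: -24.9 kcal/mol, 38%; 34 steps of the kind a Nazarov cyclisation: -2.8 kcal/mol, 45%. Eight of ten or more of the steps of this step's class keep within 5 points of its median; allow for as much on a next step of the class; less far the more downhill that next step is. For steps of this kind the more reliable ωB97M-V/def2-TZVP puts the reaction energy about 10 kcal/mol lower than B3LYP-D3(BJ)/def2-SVP does, which would make it about -46 kcal/mol for this step. At ωB97M-V/def2-TZVP the median reaction energy for this step's class would be about -45 kcal/mol in place of -34.6 kcal/mol.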